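The question is how high the barrier of the step `CC[C:9]#[N+:4][CH2-:1].CCC[C:5]#[C:3]C>>CCC[C:5]1=[C:3](C)[CH2:1][N:4]=[C:9]1CC` stands, and what that number counts from.

In `[CH2-:1][N+:4]#[C:9]CC`, C9 carries an ethyl group and is bonded to the positively charged N4, and N4 carries C1, a methylene end with the formal negative charge. In `C[C:3]#[C:5]CCC`, C3 bears a methyl group and C5 bears a propyl group. Two bonds form, C9-C5 and C1-C3, and C5-C3 and C9-N4 each go from the triple bond drawn on the left to the double bond drawn on the right. The product holds a five-membered ring with one nitrogen atom.

As drawn, from left to right, this step is a 1,3-dipolar cycloaddition of a nitrile ylide to an alkyne.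

The forecaster judged that a nitrile ylide should react readily even with unactivated multiple bonds. The forecaster reasoned that the alkyl groups on the alkyne should lower no acceptor orbital, so a real barrier should remain. The forecaster expected the step to run strongly downhill. It reasoned that two pi bonds would give way to two new carbon-carbon sigma bonds, and that quenching the charge-separated dipole would add more.

What follows is electronic energy at ωB97M-V/def2-TZVP on geometries from B3LYP-D3(BJ)/def2-SVP in the gas phase, with each barrier counted from the separated molecules, wherever nothing else is named.

The calculation gives a barrier of 11.1 kcal/mol in electronic energy above the separated molecules at ωB97M-V/def2-TZVP//B3LYP-D3(BJ)/def2-SVP in the gas phase. The blind forecast of 11.0 kcal/mol for the barrier in electronic energy above the separated molecules at ωB97M-V/def2-TZVP//B3LYP-D3(BJ)/def2-SVP in the gas phase proved 0.1 kcal/mol too low, which counts as a hit.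

Zero-point energy is the first addition, with a barrier of 11.9 kcal/mol in electronic energy with zero-point energy above the separated molecules at ωB97M-V/def2-TZVP//B3LYP-D3(BJ)/def2-SVP in the gas phase. Turning to enthalpy, the same saddle point stands at a barrier of 11.6 kcal/mol in enthalpy above the separated molecules at ωB97M-V/def2-TZVP//B3LYP-D3(BJ)/def2-SVP in the gas phase. Free energy is the next kind, and here the saddle point has a barrier of 24.7 kcal/mol in free energy (harmonic, 1 atm) above the separated molecules at ωB97M-V/def2-TZVP//B3LYP-D3(BJ)/def2-SVP in the gas phase. With the low modes treated separately, the figure is a barrier of 25.2 kcal/mol in free energy (low modes after Grimme, 1 atm) above the separated molecules at ωB97M-V/def2-TZVP//B3LYP-D3(BJ)/def2-SVP in the gas phase.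

The standard state of a dissolved species' free energy is the fixed concentration at which that species is counted, a set molarity in place of a set gas pressure. On that footing the harmonic treatment yields a barrier of 22.8 kcal/mol in free energy (harmonic, 1 M) above the separated molecules at ωB97M-V/def2-TZVP//B3LYP-D3(BJ)/def2-SVP in the gas phase. The Grimme treatment of the low modes yields a barrier of 23.3 kcal/mol in free energy (low modes after Grimme, 1 M) above the separated molecules at ωB97M-V/def2-TZVP//B3LYP-D3(BJ)/def2-SVP in the gas phase.

So far every count has begun at the separated molecules. The two partners also form a complex at the reactant end of the path, and that minimum is a second zero. Counted from it, the saddle point has a barrier of 16.6 kcal/mol in electronic energy above the complex of the two partners at ωB97M-V/def2-TZVP//B3LYP-D3(BJ)/def2-SVP in the gas phase. The same zero in free energy yields a barrier of 19.3 kcal/mol in free energy (harmonic, 1 atm) above the complex of the two partners at ωB97M-V/def2-TZVP//B3LYP-D3(BJ)/def2-SVP in the gas phase. Counted from the complex of the two partners the barrier in electronic energy at B3LYP-D3(BJ)/def2-SVP in the gas phase is 6.7 kcal/mol higher than counted from the separated molecules. Keep basis-set superposition in mind: with a double-zeta basis, partners that sit close use each other's basis functions, so the complex and the saddle point both come out a few kcal/mol too low relative to the separated molecules.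

Now for where the step leads. Its two ends show a -84.0 kcal/mol reaction energy in electronic energy between the minima at the two ends of the path at B3LYP-D3(BJ)/def2-SVP in the gas phase. The path has a -89.1 kcal/mol reaction energy in electronic energy between the minima at the two ends of the path at ωB97M-V/def2-TZVP//B3LYP-D3(BJ)/def2-SVP in the gas phase. The step shows a -94.6 kcal/mol reaction energy in electronic energy between the separate, relaxed molecules of the two sides at ωB97M-V/def2-TZVP//B3LYP-D3(BJ)/def2-SVP in the gas phase. The blind forecast of -72.0 kcal/mol for the reaction energy in electronic energy between the separate, relaxed molecules of the two sides at ωB97M-V/def2-TZVP//B3LYP-D3(BJ)/def2-SVP in the gas phase proved 22.6 kcal/mol too high.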